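`C/C(OC(C)C)=[C:9]1\[CH2:4][C:7](=O)[O:3]1>>CC(OC(C)C)=[C:9]=[CH2:4].O=[C:7]=[O:3]`

`CCC/C(C)=[C:9]1/[CH2:4][C:7](=O)[O:3]1>>CCCC(C)=[C:9]=[CH2:4].O=[C:7]=[O:3]`

One class holds both reactions shown: taken from left to right as drawn, either one is a loss of carbon dioxide from a 4-alkylidene beta-lactone to an allene.

In both reactions the left-hand side is a beta-lactone, a four-membered ring of three carbons and one oxygen, with an exocyclic carbon-carbon double bond on one ring carbon, and the right-hand side is an allene and a molecule of carbon dioxide. In the ring of either member, O3 links the carbonyl carbon C7 to C9, the ring carbon that bears the exocyclic double bond, and the methylene carbon C4 closes the ring between C9 and C7. Two ring bonds are gone on the right-hand side: C4-C7 and O3-C9. C4-C9, a single bond on the left-hand side, is a double bond on the right-hand side, where C9 is the central allene carbon and C4 a methylene end. C7-O3, a single bond in the ring, is a double bond in carbon dioxide. The one changed group stands on the exocyclic carbon bonded to C9: the isopropoxy member has an isopropoxy group there, attached through its oxygen, and the propyl member has a propyl group. On the right-hand side this group stands on the other allene end, again next to C9.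

The four reaction energies are electronic energies, computed for the gas phase; either member's reaction energy is a difference between the separate, relaxed molecules of the two sides: right-hand side less left-hand side; two reaction energies within 1.0 kcal/mol of each other are too close to call; otherwise the more negative one is named as the lower; the structures of reactants and products were optimised once, at B3LYP-D3(BJ)/def2-SVP, and both levels use them.

The isopropoxy member has a reaction energy of -0.1 kcal/mol at B3LYP-D3(BJ)/def2-SVP, the propyl member one of 1.9 kcal/mol; the isopropoxy member's reaction energy is the lower of the two, by 2.0 kcal/mol.

The isopropoxy member's reaction energy at ωB97M-V/def2-TZVP amounts to -0.3 kcal/mol, the propyl member's to 2.0 kcal/mol; the two differ by 2.3 kcal/mol, with the isopropoxy member the lower.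

The propyl member's reaction energy less the isopropoxy member's equals the energy of an exchange on paper, in which the propyl member's reaction runs forwards and the isopropoxy member's backwards.

The shifts from B3LYP-D3(BJ)/def2-SVP to ωB97M-V/def2-TZVP are -0.2 kcal/mol (the isopropoxy member) and +0.1 kcal/mol (the propyl member); with its sign, the difference is +2.0 kcal/mol before and +2.3 kcal/mol after the change, 0.3 kcal/mol apart.

For 59 counted pairs from 50 reactions of the class, by size, reaction energies shift by 0.3 kcal/mol in the median and differences change by 0.4 kcal/mol; eight in ten differences change by no more than 1.0 kcal/mol; ranking is possible at B3LYP-D3(BJ)/def2-SVP for 34 pairs: at ωB97M-V/def2-TZVP the ranking comes out the same in 30, opposite in none, too close to call in 4; this pair is one of the pairs counted for the class.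

Given a further pair from this class, the difference at ωB97M-V/def2-TZVP can be put equal to the one at B3LYP-D3(BJ)/def2-SVP, a rule that is off by 1.0 kcal/mol or less eight times out of ten; the lower member stays the lower in 30 of 34 pairs that can be ranked; in this class one reaction energy alone shifts no more than a difference changes: 0.3 kcal/mol against 0.4 kcal/mol in the median; the counts compare one setting with the other and give no verdict on either level.

This pair: a change of 0.3 kcal/mol in the difference, within the 1.0 kcal/mol that covers eight pairs in ten; and the isopropoxy member keeps the lower reaction energy from B3LYP-D3(BJ)/def2-SVP to ωB97M-V/def2-TZVP.

How often such an estimate holds was counted on some computed cases of the class; for further cases it may hold less often.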